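What do you have in front of you? `C[O:3][C:8]1(C)C[CH2:10][C:4]1(C)O` starts the first reaction, and `c1c[cH:5]c([NH2:1])[nH]1` starts the second reaction. Take them one at a time, and read each drawing through before any energy comes in.

The starting molecule of the first reaction is a saturated ring of four carbon atoms. Which atoms make it up? C8, an unlabelled methylene group, C10 and C4, and C4 is joined back to C8. C8 carries a methyl group and a methoxy group, whose oxygen is O3. C4, its neighbour in the ring, carries a methyl group and a hydroxyl group. C10 is a methylene member of the ring, joined to C4.

Now the whole change: `C[O:3][C:8]1(C)C[CH2:10][C:4]1(C)O>>C[O:3][C:4](C)(O)[C:8]1(C)C[CH2:10]1`. What happens to the methoxy group? C8-O3 breaks and C4-O3 forms: O3 leaves one ring carbon and ends on its neighbour. And the carbon frame? C4-C10 breaks and C8-C10 forms. You count two bonds that form and two that break. At the transition state the reacting atoms form a ring of four atoms. The ring of the product has three carbon atoms. C8, the unlabelled methylene group and C10 make it up, and C8 keeps its methyl group. C4 now stands outside that ring, still joined to C8, and bears the methyl group, the hydroxyl group and the methoxy group. What is there at the end that was not there at the start? A three-membered carbon ring, and a carbon atom with two oxygen atoms on it. You find no formal charge on either side of the arrow.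

Turn to the second reaction, whose starting molecule you have already seen. Its ring has five atoms: four carbons and one nitrogen that bears a hydrogen, and the ring is drawn unsaturated. Where is the amino group? Its nitrogen, N1, sits on the ring carbon next to the ring nitrogen. C5 is the next ring carbon along, and it bears H5. N1 and C5 are thus both joined to the same ring carbon.

The whole change is `c1c[cH:5]c([NH2:1])[nH]1>>C1=[C:5]=C([NH3+:1])N[CH-]1`. Which bonds are involved? C5-H5 breaks and N1-H5 forms, one bond of each kind. The hydrogen H5 goes from a ring carbon to the nitrogen outside the ring. What does the product look like? N1 now holds three hydrogens and a positive formal charge. C5 has no hydrogen left and is drawn with a double bond to each of its two ring neighbours. A ring carbon next to the ring nitrogen, on the side away from the amino group, carries a negative formal charge. The ring still has five atoms.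

Where are the two alike? Each begins with a ring that carries a group with a heteroatom, and in each something moves to a nearby atom within one molecule. Where do they part? One ring is saturated and changes its size, the other is unsaturated and keeps its size. One reaction moves a methoxy group and a ring carbon, the other moves a hydrogen atom. One product is drawn uncharged, the other with two opposite formal charges. One molecule holds oxygen, the other nitrogen. For the sorting of this pair, in the second reaction a hydrogen is among the atoms whose bonds form or break, in the first reaction none is; both start from one molecule and end as one.

How high is each barrier, and in which kind of energy? Two conventions come in ahead of the numbers.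

Each barrier is counted from the minimum at the reactant end of the path; all stand at ωB97M-V/def2-TZVP on geometries from B3LYP-D3(BJ)/def2-SVP in the gas phase. Temperature 298.15 K; zero-point and thermal terms from the frequencies at B3LYP-D3(BJ)/def2-SVP.

The first reaction's barrier in kcal/mol: electronic energy 86.7; with zero-point energy 82.5; enthalpy 83.4; free energy (harmonic, 1 atm) 81.2; free energy (low modes after Grimme, 1 M) 81.4. The barrier of the second reaction, kind by kind, in kcal/mol: 88.4 (electronic energy), 85.2 (with zero-point energy), 85.0 (enthalpy), 85.2 (free energy, harmonic, 1 atm), 85.2 (free energy, low modes after Grimme, 1 M).

You now have five kinds of energy for each reaction. What does the zero-point energy do? In the calculation, adding zero-point energy moves the first reaction's barrier by -4.2 kcal/mol and the second reaction's by -3.2 kcal/mol: the first reaction's step is the lower by 1.0 kcal/mol. And the move on from enthalpy? Here from enthalpy to free energy (harmonic, 1 atm) the second reaction's barrier shifts by +0.2 kcal/mol and the first reaction's by -2.2 kcal/mol; 2.4 kcal/mol lies between the two steps, and the higher one is the second reaction's.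

How do the two zero-point steps stand among many other computed reactions? The first reaction's zero-point step, -4.2 kcal/mol, lies below the first tenth of the 4,051 computed reactions from one molecule with no hydrogen among the atoms whose bonds form or break: median -1.8 kcal/mol, first and last tenth -3.3 kcal/mol and -0.8 kcal/mol. Among the 2,900 computed reactions from one molecule with a hydrogen among the atoms whose bonds form or break the zero-point step has a median of -3.7 kcal/mol and its first and last tenth at -5.5 kcal/mol and -2.6 kcal/mol: the second reaction's, -3.2 kcal/mol, lies between these two tenths.

The fifth kind of energy is quoted at another standard state. What does that move do?

A move of the standard state from 1 atm to 1 M changes neither free-energy barrier: one species goes in and one saddle point comes out in each reaction.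

Where do the two barriers stand side by side at the two ends of the series? The computed answer is that in electronic energy the second reaction's barrier is the higher by 1.7 kcal/mol, in free energy (low modes after Grimme, 1 M) by 3.8 kcal/mol: the gap has grown by 2.1 kcal/mol. Does this pair go with the run of such pairs? For the two reactions at hand, the zero-point step is not the lower where a hydrogen is among the atoms whose bonds form or break: against the run of pairs of this kind, of which 81 in 100 show it.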